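`[N-:4]=[N+:9]=[O:6].CCC/[CH:3]=[CH:8]/C`

Five atoms make up the ring in which the bonds change: N4, N9 and O6 from one reactant, C3 and C8 from the other. Drawn out, the reaction is `[N-:4]=[N+:9]=[O:6].CCC/[CH:3]=[CH:8]/C>>CCC[C@@H:3]1[N:4]=[N:9][O:6][C@H:8]1C`.

As drawn, from left to right, this step is a 1,3-dipolar cycloaddition of nitrous oxide to an alkene.

Reactants one at a time. In `[N-:4]=[N+:9]=[O:6]` the three atoms form an open chain with N9 in the middle, bonded to N4 and to O6 by double bonds as drawn. N4 carries the formal negative charge, N9 carries the formal positive one, and O6 carries none. In `CCC/[CH:3]=[CH:8]/C` the double bond joins C3 and C8. C3 bears the propyl chain and C8 bears the methyl group, and each of the two also bears one hydrogen.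

Now the right side. The product `CCC[C@@H:3]1[N:4]=[N:9][O:6][C@H:8]1C` has a five-membered ring, running C3, N4, N9, O6, C8 and back to C3, and it carries no formal charges. The propyl chain stays on C3 and the methyl group stays on C8.

Comparing the two sides, two bonds form: O6-C8 and N4-C3. The propyl-bearing carbon ends up on nitrogen and the methyl-bearing carbon ends up on oxygen. C8-C3 drops to a single bond, and O6-N9 drops to a single bond. N4 and N9 are joined by a double bond on both sides as drawn.

That much comes from the drawings alone. The rest needs the calculation, so conventions for these notes come next. Energies are given in electronic energy at B3LYP-D3(BJ)/def2-SVP in the gas phase and a barrier is counted from the complex of the two partners, unless something else is named. Also, the charges are IAO charges and the bond orders are of Wiberg's kind, in the IAO basis.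

Where does the transition state lie? The transition state is reached at 44% of the stretch of the path in which the bonds change. The two new bonds to look at there are O6-C8 and N4-C3. 44% of the way along the stretch of the path in which the bonds change, the electronic energy at B3LYP-D3(BJ)/def2-SVP in the gas phase lies 26.7 kcal/mol above the complex of the two partners; O6-C8 measures 2.11 Å (bond order 0.32), N4-C3 measures 2.02 Å (0.43).

How far have the bond changes come at the transition state? Judged by how far the bond changes have come at the transition state, 39% on average (under 40% early, over 60% late), the transition state is early; the per cent of the stretch says where it lies on the way, which is another measure.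

How high is the climb? The calculation finds a 26.7 kcal/mol barrier at B3LYP-D3(BJ)/def2-SVP in the gas phase, in electronic energy, above the complex of the two partners. Beside it goes a 30.9 kcal/mol barrier at ωB97M-V/def2-TZVP//B3LYP-D3(BJ)/def2-SVP in the gas phase, in electronic energy, above the complex of the two partners. The path has a single stage.

Next point on the path: check O6-C8 and N4-C3 again. 98% of the way along the stretch of the path in which the bonds change, the electronic energy at B3LYP-D3(BJ)/def2-SVP in the gas phase lies 0.0 kcal/mol above the complex of the two partners; O6-C8 measures 1.56 Å (bond order 0.84), N4-C3 measures 1.54 Å (0.93).

The path goes on beyond the point at 98% of that stretch: the energy there is still 4.7 kcal/mol above the minimum at the product end of the path. The step has a -4.7 kcal/mol reaction energy at B3LYP-D3(BJ)/def2-SVP in the gas phase, in electronic energy, between the minima at the two ends of the path.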